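What does it cost the aryl radical to bond to the terminal carbon of the allyl group beside it? The step as drawn is `c1([C@H]2N(c3cc(c(OC)c(c3)OC)OC)C(=O)[C@@H]2c2cccs2)[c:1]c(OC[CH:5]=[CH2:8])c(OC)cc1>>O=C1N([C@H](c2[c:1]3[CH2:8][CH:5]COc3c(cc2)OC)[C@H]1c1cccs1)c1cc(OC)c(c(c1)OC)OC`.

The change drawn is an attack of an aryl radical on an allyl group that closes a six-membered ring.

What do the structures themselves say? In the reactant, C1 is the ring carbon that carries the unpaired electron. One of its ring neighbours bears the allyl oxygen, and the other bears the four-membered ring with its nitrogen and carbonyl group. C5 and C8 are joined by the double bond: C8 is the terminal methylene carbon, and C5 is tied to the methylene group on oxygen. One bond has to form, C8-C1, and none breaks. C8-C5 drops to a single bond, and the unpaired electron is drawn on C5 in the product. The new ring in the product has six members.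

What has to be known next is the geometry. How close do C8 and C1 stand at the saddle point? The optimised structure shows C8-C1 measuring 2.30 Å at the saddle point, and the new bond comes to a C8-C1 distance of 1.52 Å at the product end of the path. And how much has the double bond changed? The computed lengths are a C8-C5 distance of 1.32 Å at the start of the path, a C8-C5 distance of 1.35 Å in the transition state and a C8-C5 distance of 1.48 Å in the path's last minimum.

Lengths carry no price, and the opening question needs an energy. For the energies, the scale is gas-phase electronic energy, from the minimum at the start of the path. The source of structures and energies is a neural network potential, OrbMol v2.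

The ring closure costs a barrier of 7.0 kcal/mol. And where does the step end? The calculation closes it with a -35.7 kcal/mol reaction energy from one end of the path to the other. The path was traced from a single initial conformer. The potential imitates ωB97M-V/def2-TZVPD.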